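Let us stand at the reactant end of the path and put the whole step on the board: `c1ccc([C:7]#[N+:4][N-:2][CH:6]=[CH2:3])cc1>>c1ccc([C:7]2=[N:4][N:2]=[CH:6][CH2:3]2)cc1`. As drawn, from left to right, this step is a 1,5-electrocyclisation of an N-vinyl nitrile imine.

We read the left side atom by atom. A phenyl group sits on C7. C7 carries a triple bond to N4, N4 is joined to N2 by a single bond, and N2 is joined to C6 by a single bond. C6 is the inner carbon of a vinyl group, with a double bond to its methylene end, C3. The drawing places a formal plus charge on N4 and a formal minus charge on N2. The chain is open, and its outer atoms, C7 and C3, carry no bond to each other.

Now the right side. It holds a five-membered ring with a phenyl group on it, and the formal charges of the left side are gone. The ring atoms run C7, N4, N2, C6, C3 and back to C7.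

One bond forms as drawn: C7-C3 closes the ring. C6-C3 drops to a single bond, and N2-C6 rises to a double bond. C7-N4 is drawn triple on the left and double on the right. N2-N4 is drawn single on both sides.

Two things stay open on the board: the height of the climb and the place of its top. We fix the convention now: energies are given in electronic energy at B3LYP-D3(BJ)/def2-SVP in the gas phase, unless something else is named, and a barrier is counted from the minimum at the reactant end of the path. Likewise, the charges are IAO charges and the bond orders are of Wiberg's kind, in the IAO basis.

We walk along the path and keep our eyes on C7 and C3, the two atoms of the new bond. At 2% of the stretch of the path in which the bonds change the electronic energy at B3LYP-D3(BJ)/def2-SVP in the gas phase is 12.2 kcal/mol above the minimum at the reactant end of the path, with C7-C3 at 2.72 Å (bond order 0.12).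

Where does the transition state lie? The transition state comes at 34% of the stretch of the path in which the bonds change. How far has the bond change come there? Judged by how far the bond change has come at the transition state, 28% (under 40% early, over 60% late), the transition state is early; the per cent of the stretch says where it lies on the way, which is another measure. Along the path the bonds change in one stage.

How high is that transition state? The calculation finds a 17.6 kcal/mol barrier in electronic energy above the minimum at the reactant end of the path at B3LYP-D3(BJ)/def2-SVP in the gas phase. Beside it stands a 13.5 kcal/mol barrier in electronic energy above the minimum at the reactant end of the path at ωB97M-V/def2-TZVP//B3LYP-D3(BJ)/def2-SVP in the gas phase.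

What distance separates C7 and C3 at the transition state? At 34% of the stretch of the path in which the bonds change the electronic energy at B3LYP-D3(BJ)/def2-SVP in the gas phase is 17.6 kcal/mol above the minimum at the reactant end of the path, with C7-C3 at 2.39 Å (bond order 0.33). At 34% of that stretch the path is not yet at its end: the energy there lies 55.4 kcal/mol above the minimum at the product end of the path. The step as a whole has a reaction energy in electronic energy between the minima at the two ends of the path at B3LYP-D3(BJ)/def2-SVP in the gas phase that comes to -37.8 kcal/mol. On the same geometries the more reliable ωB97M-V/def2-TZVP gives this step a reaction energy of -49.7 kcal/mol.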